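`C[CH:2]=[N+:6]=[N-:7].CN(C)C(=O)C[C:8]#[CH:4]>>CN(C)C(=O)C[C:8]1=[CH:4][C@@H:2](C)[N:6]=[N:7]1`

`[CH2:2]=[N+:6]=[N-:7].CN(C)C(=O)C[C:8]#[CH:4]>>CN(C)C(=O)C[C:8]1=[CH:4][CH2:2][N:6]=[N:7]1`

Taken from left to right as drawn, the one reaction is a 1,3-dipolar cycloaddition of a diazo compound to an alkyne and so is the other.

One change separates the two drawings: the methyl group on C2 of the methyl member is a hydrogen in the hydrogen member. On the left-hand side of the methyl member stand a diazo compound, with C2 bonded to N6 and N6 to N7, whose C2 carries that methyl group and one hydrogen, and a terminal alkyne. On the left-hand side of the hydrogen member, C2 of the diazo compound carries two hydrogens and is a methylene end. The alkyne is the same molecule in both members: C4 bears the terminal hydrogen, and C8 bears a methylene linked to the dimethylamide group. On the right-hand side of each member stands one molecule, a five-membered ring of C2, N6, N7, C8 and C4. Two bonds form in both members: C2-C4 and N7-C8. C2-N6 drops to a single bond, and C4-C8 drops from a triple to a double bond. The formal plus on N6 and the formal minus on N7 are gone on the right-hand side. The methyl group sits directly on C2, an atom whose bonds change, on both sides: on the diazo carbon at the left, on the ring carbon joined to C4 and N6 at the right.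

Only the level changes; the reaction energies stay electronic and in the gas phase; right-hand side less left-hand side, taken between the separate, relaxed molecules of the two sides: that is either member's reaction energy; a difference of 1.0 kcal/mol or less is too close to call; above that, the lower reaction energy is the more negative or less positive one; reactants and products keep the structures optimised at B3LYP-D3(BJ)/def2-SVP, at whichever level their energy is computed.

Taken at M06-2X/def2-TZVP, the reaction energy is -55.1 kcal/mol in the methyl member's case and -53.8 kcal/mol in the hydrogen member's: the methyl member is lower in reaction energy by 1.3 kcal/mol.

For the reaction energy at ωB97M-V/def2-TZVP the calculation returns -60.4 kcal/mol for the methyl member and -58.6 kcal/mol for the hydrogen member, so that the methyl member lies 1.8 kcal/mol lower.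

The hydrogen member's reaction energy less the methyl member's equals the energy of an exchange on paper, in which the hydrogen member's reaction runs forwards and the methyl member's backwards.

As the level changes, the methyl member's reaction energy shifts by -5.3 kcal/mol, the hydrogen member's by -4.8 kcal/mol; that takes the difference from +1.3 kcal/mol to +1.8 kcal/mol: a change of 0.5 kcal/mol.

In this class, where 329 pairs of 315 reactions are counted, a reaction energy shifts by 5.1 kcal/mol in the median, a difference by 0.4 kcal/mol (sizes only); eight in ten differences change by 0.7 kcal/mol at most; 261 pairs can be ranked at M06-2X/def2-TZVP, and at ωB97M-V/def2-TZVP the ranking is unchanged in 254, reversed in none and lost, as too close, in 7; that count includes this pair.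

On a further pair from this class, no correction is applied: the difference at M06-2X/def2-TZVP is taken over at ωB97M-V/def2-TZVP, and eight times out of ten that misses by 0.7 kcal/mol or less; of the 261 ranked pairs the ranking survives in 254; one reaction energy alone shifts by 5.1 kcal/mol in the median, at least double the 0.4 kcal/mol of a difference; what is measured is the change of level, not the error of either level.

For this pair the rule is off by 0.5 kcal/mol, a miss within the 0.7 kcal/mol that covers eight pairs in ten; at M06-2X/def2-TZVP as at ωB97M-V/def2-TZVP, the lower reaction energy belongs to the methyl member.

How often such an estimate holds was counted on some computed cases of the class; for further cases it may hold less often.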